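Both paths start from the same two molecules, `C/[N:4]=[N+:7](\C)[N-:2]C(=O)C(F)(F)F` and `N#C[C:1](C#N)=[CH2:8]`, and both end in a ring of five atoms. One molecule is a chain of three nitrogen atoms. N4 carries a methyl group and is drawn with a double bond to N7; N7 carries the second methyl group and the formal positive charge; N2, at the far end, carries the formal negative charge and the trifluoroacetyl group. The other molecule is an alkene with two distinct ends: C1 bears both cyano groups, and C8 is a methylene end. In each case the two end nitrogens N4 and N2 each take up one alkene carbon, while N7 stays in the middle of the chain. Whichever way the ring closes, N4-N7 drops to a single bond, C1-C8 drops to a single bond, and the drawn product carries no formal charges.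

The paths part over the pairing of the ends. On path 1, N4-C8 and N2-C1 form, and the reaction reads `C/[N:4]=[N+:7](\C)[N-:2]C(=O)C(F)(F)F.N#C[C:1](C#N)=[CH2:8]>>C[N:4]1[N:7](C)[N:2](C(=O)C(F)(F)F)[C:1](C#N)(C#N)[CH2:8]1`. The ring of `C[N:4]1[CH2:8][C:1](C#N)(C#N)[N:2](C(=O)C(F)(F)F)[N:7]1C` then runs N4, N7, N2, C1, C8, with the dicyano carbon as the neighbour of the acylated nitrogen. On path 2 the pairing is crossed: N4-C1 and N2-C8 form, and the reaction reads `C/[N:4]=[N+:7](\C)[N-:2]C(=O)C(F)(F)F.N#C[C:1](C#N)=[CH2:8]>>C[N:4]1[N:7](C)[N:2](C(=O)C(F)(F)F)[CH2:8][C:1]1(C#N)C#N`. The ring of `C[N:7]1[N:2](C(=O)C(F)(F)F)[CH2:8][C:1](C#N)(C#N)[N:4]1C` runs N4, N7, N2, C8, C1, with the methylene carbon as the neighbour of the acylated nitrogen.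

Several things are open. How high is the barrier on each path? Do the two ring products differ in energy? At each transition state, how far has each new bond come, and how evenly do the two move?

The bond orders are of Wiberg's kind, in the IAO basis, at B3LYP-D3(BJ)/def2-SVP. Path 1 comes first, with N4 meeting C8 and N2 meeting C1 at its transition state. N4-C8 stands at 54% of its change in bond order at the transition state of path 1, and N2-C1 stands at 14% of its change in bond order. Path 2 brings the crossed pair of contacts, N4 with C1 and N2 with C8. N4-C1 stands at 15% of its change in bond order at the transition state of path 2, and N2-C8 stands at 48% of its change in bond order.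

Now the energies. Energies are given in electronic energy at ωB97M-V/def2-TZVP//B3LYP-D3(BJ)/def2-SVP in the gas phase, unless something else is named, and a barrier is counted from the separated molecules. The two transition states can be set side by side: going from path 2 to path 1 raises the barrier in electronic energy above the separated molecules at ωB97M-V/def2-TZVP//B3LYP-D3(BJ)/def2-SVP in the gas phase by 9.5 kcal/mol, from 0.4 kcal/mol to 9.9 kcal/mol. On these barriers, path 2 is favoured over path 1, of the paths computed.

Does a difference of this kind appear in the products as well? The two rings carry the same groups on different neighbours. For the two products, the reaction energy in electronic energy between the separate, relaxed molecules of the two sides at ωB97M-V/def2-TZVP//B3LYP-D3(BJ)/def2-SVP in the gas phase on path 2, -36.8 kcal/mol, and that on path 1, -37.5 kcal/mol, are about the same.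

What, then, sets the two transition states apart? One question is how much of the bond change has taken place at each of them. The mean share of their change in bond order that the two forming bonds have made at the transition state of path 2, 32%, and that at the transition state of path 1, 34%, are about the same. As for their position along the reaction, the transition state is early in both paths. Another question is how evenly the two new bonds move on each path. The synchronicity at the transition state of path 2, 0.48, is larger than that at the transition state of path 1, 0.41.

Which new bond has come further on each path, and is it the one that reaches the methylene carbon C8? At the transition state of path 1, N4-C8 is further along than N2-C1. In the crossed pairing, at the transition state of path 2, N2-C8 is further along than N4-C1.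

One further pair of barriers remains, from the method used for the geometries. The barrier in electronic energy above the separated molecules at B3LYP-D3(BJ)/def2-SVP in the gas phase on path 1, -0.1 kcal/mol, is higher than that on path 2, -7.0 kcal/mol.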